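The forecaster looked at two small molecules and one arrow: `O=[C:7]=[N:2]C(O)O.C=[CH2:3]>>C=[CH:3][C:7](=O)[NH:2]C(O)O`. The forecaster thought of a single four-centre event, in which C3 would attack C7 while H3 would cross from C3 to N2. It reasoned that a hydrogen bridging a ring of four atoms would be strongly bent and poorly overlapping. It also reasoned that the vinylic carbon-hydrogen bond would be strong and that its carbon would lack acidity. The forecaster expected some polar assistance from an electrophilic C7 and a mildly basic N2, and it thought the two hydroxyl groups would dampen that basicity. The forecaster judged that the exchange of bonds would release energy and pull the saddle point somewhat toward the reactants; it thought the four-membered arrangement would still dominate the barrier. The forecaster pictured H3 roughly midway between C3 and N2. The forecaster concluded that the transition state should be central, with the hydrogen partly moved and the carbon-carbon bond partly formed.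

Each of these claims now needs a test. The two molecules need names for that: partner A is `C=[CH2:3]`, which bears C3 and H3, and partner B is `O=[C:7]=[N:2]C(O)O`, which bears N2 and C7. The first thing to know is how high the climb is, and from where it is counted: barriers are counted from the separated molecules; unless something else is named they are given in electronic energy, in the gas phase, at ωB97M-V/def2-TZVP//B3LYP-D3(BJ)/def2-SVP. What does it cost to bring the two partners to the saddle point, and what comes back from their contact? The 24.0 kcal/mol of electronic energy to distort partner A, the 44.6 kcal/mol of electronic energy to distort partner B and the electronic interaction energy of -12.8 kcal/mol between them add up to the barrier of 55.8 kcal/mol in electronic energy above the separated molecules at B3LYP-D3(BJ)/def2-SVP in the gas phase. How much of the height depends on the functional? With the saddle point and the minima on both sides kept as optimised at B3LYP-D3(BJ)/def2-SVP, the barrier in electronic energy above the separated molecules in the gas phase comes to 55.8 kcal/mol at B3LYP-D3(BJ)/def2-SVP, 61.5 kcal/mol at M06-2X/def2-TZVP and 60.3 kcal/mol at ωB97M-V/def2-TZVP. The blind forecast of 58.0 kcal/mol for the barrier in electronic energy above the separated molecules at ωB97M-V/def2-TZVP//B3LYP-D3(BJ)/def2-SVP in the gas phase was 2.3 kcal/mol too low.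

Is the structure at the top a true saddle point for this passage of the hydrogen? The optimised geometry has a single imaginary frequency of 1073i cm-1. Next, where does H3 stand? The carbon side shows C3-H3 at 1.09 Å at the reactant end of the path and C3-H3 at 1.24 Å at the transition state. The forecast of 1.40 Å for C3-H3 was 0.16 Å too long. The nitrogen side shows N2-H3 at 1.01 Å at the product end of the path and N2-H3 at 1.56 Å at the transition state. The forecast of 1.35 Å for N2-H3 was 0.21 Å too short. And what of the carbon-carbon contact between the partners? The calculation has C7-C3 at 1.49 Å at the product end of the path and C7-C3 at 1.68 Å at the transition state.

Lengths on their own leave a question open: how far has each bond come in its bonding? To answer it, bond orders are Wiberg bond orders in the IAO basis and charges are IAO charges, at B3LYP-D3(BJ)/def2-SVP. The saddle point carries C7-C3 with a bond order of 0.67 at the transition state, N2-H3 with a bond order of 0.23 and C3-H3 with a bond order of 0.52. As for progress, C7-C3 has made 66% of its change in bond order, N2-H3 has made 26% of its change in bond order and C3-H3 has made 46% of its change in bond order. Which way does charge move between the partners? Partner A has given up 0.34 e of charge at the transition state, and partner B has taken up 0.34 e of charge at the transition state. One more thing has to be known: where on the path does the whole structure stand? On average the three forming and breaking bonds stand at 46% of their change in bond order at the transition state. The blind forecast that the transition state would be central holds: the transition state is central.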